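The groups on or next to the reacting atoms can be read off `CCC[C:10]1=[CH:2][C@H:5]2[CH2:8][CH2:4][C@@H:3]1[C:9](C#N)=[C:1]2C#N>>CCC[c:10]1[cH:2][cH:5][c:1](C#N)[c:9](C#N)[cH:3]1.[CH2:8]=[CH2:4]`: C3 is bonded to C10, which bears a propyl group, and to C9, which bears a cyano group, while C5 is bonded to C2, which bears one hydrogen, and to C1, which bears the second cyano group. C3 and C5 each carry one hydrogen. C4 and C8 are methylene carbons, and they link C3 to C5 through a chain of two carbons, with C4 on C3 and C8 on C5. The reactant has two drawn double bonds, C2-C10 and C1-C9, and these stand on separate paths between C3 and C5. In the reaction, C3-C4 and C5-C8 break, which frees the two methylene carbons from the ring atoms. C4-C8 rises to a double bond, and these two carbons leave as ethene. C5-C2, C5-C1, C10-C3 and C3-C9 gain double-bond character, while C2-C10 and C1-C9 drop from drawn double bonds to bonds of the new arene. The arene is a six-membered ring of carbon. C3 and C5 now bear a single hydrogen each beside their two ring bonds.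

This reaction's class has a card (a summary in numbers, counted over reactions of one class), which rests on 34 reactions of our own computing; each is, as drawn, a retro-Diels-Alder loss of an alkene from a bicyclooctadiene to an arene; they all start from a bicyclooctadiene with cyano groups on both carbons of one double bond and a group on the other double bond. The setting: electronic energy, ωB97M-V/def2-TZVP//B3LYP-D3(BJ)/def2-SVP, the gas phase; a barrier is measured from the minimum at the reactant end of the path. From 36.2 kcal/mol to 37.2 kcal/mol run the middle eight tenths of the card's barriers; the median of all is 36.8 kcal/mol. With each member left out in turn, the median of the others misses its barrier by 0.4 kcal/mol on the mean and comes within two kcal/mol for 100% of them. The card's estimate for this reaction, made without it, comes to 36.8 kcal/mol. For this reaction the calculation gives a barrier of 37.2 kcal/mol. The range of eight in ten of the card's barriers has this one at its upper edge, within 0.1 kcal/mol of that end. The estimate came out 0.4 kcal/mol too low, a miss about as large as the card's mean error of 0.4 kcal/mol. The card tells the two breaking bonds by their length: in each of its reactions the shorter one and the longer one; at the saddle point, the card has the shorter breaking bond (C3-C4 here) between 2.08 Å and 2.11 Å in eight of ten reactions and estimates 2.10 Å; calculated: 2.11 Å; the card has the longer breaking bond (C5-C8 here) between 2.12 Å and 2.16 Å in eight of ten reactions and estimates 2.13 Å; calculated: 2.13 Å.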